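Start from the drawing: `CCC[CH2:3][C:2][O:4]C>>CCC/[CH:3]=[CH:2]\[O:4]C`. C2 carries the methoxy oxygen O4 and no hydrogen at all. Its neighbour C3 carries H3, a second hydrogen and a propyl chain. Which bonds have to change? H3-C2 forms, H3-C3 breaks, and C3-C2 rises to a double bond. As drawn, from left to right, this step is a 1,2-shift of hydrogen in a singlet carbene. Does the path stop anywhere along the way? The path has a single stage. What, then, does the saddle point look like, with H3 between C3 and C2? The optimised structure has H3-C2 at 1.31 Å and H3-C3 at 1.36 Å at the transition state. Judging how far a bond has travelled needs a yardstick: by bond order is meant the Wiberg bond order in the IAO basis, by charge the IAO charge, at B3LYP-D3(BJ)/def2-SVP. In those terms the same structure shows a bond order of 0.48 for H3-C2 at the transition state and a bond order of 0.43 for H3-C3. H3-C2 has covered 50% of the way to its product bond order, and H3-C3 has covered 53% of the way to its product bond order. Where does that put the saddle point between the two ends? The two forming and breaking bonds have made 52% of their change in bond order on average, and the transition state is central. What of the other two bonds at C2? The calculation assigns a bond order of 1.45 for C3-C2 at the transition state and a bond order of 1.14 for C2-O4. Which carbon atom gives up electrons as H3 moves across? One carbon carries a charge of -0.26 e on C3 at the reactant end of the path and a charge of -0.14 e on C3 at the transition state. Its partner carries a charge of -0.06 e on C2 at the reactant end of the path and a charge of -0.14 e on C2 at the transition state. Only now comes the energy. The level is ωB97M-V/def2-TZVP//B3LYP-D3(BJ)/def2-SVP in the gas phase and the energies are given in free energy (low modes after Grimme, 1 M), unless something else is named; a barrier is counted from the minimum at the reactant end of the path. How much does the height depend on the method? Keeping the structures of the saddle point and of the minima on both sides as B3LYP-D3(BJ)/def2-SVP gave them, the barrier in free energy (low modes after Grimme, 1 M) above the minimum at the reactant end of the path in the gas phase is 18.3 kcal/mol at B3LYP-D3(BJ)/def2-SVP, 20.7 kcal/mol at B3LYP/6-31G(d), 18.8 kcal/mol at M06-2X/6-311+G(d,p), 18.6 kcal/mol at M06-2X/def2-TZVP and 19.3 kcal/mol at ωB97M-V/def2-TZVP. And how much on the surroundings? Going from the gas phase to the SMD (solvation model based on density) continuum model of acetonitrile at B3LYP-D3(BJ)/def2-SVP, in electronic energy, moves the barrier, counted from the reactant at its lowest located minimum, by 0.6 kcal/mol, which counts as about the same. Where does the step end? It closes with a reaction energy of -37.8 kcal/mol in free energy (low modes after Grimme, 1 M) between the minima at the two ends of the path at ωB97M-V/def2-TZVP//B3LYP-D3(BJ)/def2-SVP in the gas phase.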